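The forecaster could see the drawn structures at both ends, the bonds that change, the level, the medium and the question asked. It could see no number of the calculation, so each claim it made about the saddle point has to be put to the test. The step as drawn is `CO/[CH:7]=[CH:1]/CCC/[CH:9]=[CH:3]/[C:2](C(F)(F)F)=[CH2:8]>>CO[C@@H:7]1[CH2:8][C:2](C(F)(F)F)=[CH:3][C@@H:9]2CCC[C@H:1]21`.

The step drawn here, read from left to right, is an intramolecular Diels-Alder reaction.

What can be read from the drawing alone? The reactant is an open chain. A methoxy group sits on C7, which is double-bonded to C1. Three methylene groups link C1 to C9. C9 is double-bonded to C3, and C3 is singly bonded to C2. C2 carries a trifluoromethyl group and is double-bonded to the methylene end C8. Two bonds form, C8-C7 and C9-C1. C2-C3 rises to a double bond, while C8-C2, C3-C9 and C7-C1 each drop to a single bond. The product holds a six-membered ring fused to a five-membered ring, and the path treated here has its ring fusion trans.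

The drawing leaves open the rest: how high the climb is, how long the new bonds are at the saddle point, and how far along the path that point lies. On those questions the forecaster had to reason.

The forecaster reasoned that the trifluoromethyl group would lower the empty orbital of the four-carbon unit C9, C3, C2, C8. It reasoned that the methoxy group would raise the filled orbital of C7-C1. It reasoned that C1 would be the nucleophilic end of that double bond. The forecaster expected C9-C1 to be tight at the saddle point since C1 would be both the nucleophilic end and the tethered carbon. It expected C8-C7 to stay long. The forecaster reasoned that the match of the two partners would ease the electronic barrier. It thought that the trans fusion would demand an extended tether, and that the lost rotational freedom of the tether would still count in the free energy. The forecaster judged the height from that balance. Both bonds should be partly formed with neither close to its final length, so the forecaster concluded that the transition state would be central.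

Now the tests, one at a time. How high is the climb? The answer depends on what is counted, and from where. Barriers are counted from the minimum at the reactant end of the path; unless something else is named they are given in free energy (harmonic, 1 M), in the gas phase, at ωB97M-V/def2-TZVP//B3LYP-D3(BJ)/def2-SVP. On that footing the calculation gives a barrier of 33.6 kcal/mol in free energy (harmonic, 1 M) above the minimum at the reactant end of the path at ωB97M-V/def2-TZVP//B3LYP-D3(BJ)/def2-SVP in the gas phase. The blind forecast of 27.0 kcal/mol for the barrier in free energy (harmonic, 1 M) above the minimum at the reactant end of the path at ωB97M-V/def2-TZVP//B3LYP-D3(BJ)/def2-SVP in the gas phase was 6.6 kcal/mol too low.

And the far end of the path, how does it lie against the start? The step comes out with a reaction energy of -29.1 kcal/mol in free energy (harmonic, 1 M) between the minima at the two ends of the path at ωB97M-V/def2-TZVP//B3LYP-D3(BJ)/def2-SVP in the gas phase.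

Next, the geometry: where do the two new bonds stand at the saddle point? A length needs a structure, and the optimised saddle point supplies one, with C8-C7 measuring 2.26 Å at the transition state. The forecast of 2.42 Å for C8-C7 was 0.16 Å too long. At the tethered end the optimised structure has C9-C1 measuring 2.17 Å. The forecast of 2.05 Å for C9-C1 was 0.12 Å too short, which counts as a hit. What do these lengths measure against? The finished bonds come to C8-C7 measuring 1.54 Å at the product end of the path and C9-C1 measuring 1.53 Å.

A distance alone leaves open how much bonding is present, and that takes a second measure. By bond order is meant the Wiberg bond order in the IAO basis, by charge the IAO charge, at B3LYP-D3(BJ)/def2-SVP. Read that way, the bond order of C8-C7 at the transition state, 0.35, and that of C9-C1, 0.38, are about the same.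

And the four bonds of the old framework, what do they show at that point? The drawn single bond shows a C2-C3 bond order of 1.35 at the transition state. The three drawn double bonds show a C8-C2 bond order of 1.47, a C3-C9 bond order of 1.46 and a C7-C1 bond order of 1.42.

Does the motion across the saddle involve both new bonds? The optimised structure has a single imaginary frequency of 512i cm-1. In that motion, C8-C7 makes up 58% of the stretching of the two forming bonds in the imaginary mode, and C9-C1 makes up 42% of the stretching of the two forming bonds in the imaginary mode.

Is one new bond further on than the other? C9-C1 and C8-C7 are about equally far along at the transition state, with a synchronicity of 0.96 at the transition state. Along the path C9-C1 and C8-C7 change together, and along the path the bonds change in one stage.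

What remains is how much of the road has been covered. C8-C7 has made 36% of its change in bond order at the transition state, and C9-C1 has made 39% of its change in bond order. The two forming bonds have made 37% of their change in bond order on average. How far along the path, then, does the saddle point lie? The blind forecast that the transition state would be central does not hold: the transition state is early.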